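What has to happen to the bonds in `O[CH:9]=[O:7].C[C:2](C)=[C:3](C)C>>C[C:2]1(C)[CH:9](O)[O:7][C:3]1(C)C`, and how high is the barrier of that step?

What changes in this step is this: a carbon-carbon bond forms, a carbon-oxygen bond forms, a carbon-carbon double bond becomes a single bond and a carbon-oxygen double bond becomes a single bond; the class of this step holds steps that start from two molecules, taken from a public data set and computed anew, that share one pattern of such changes with it. The sorting looks at the changing bonds and at which of them share an atom, at nothing beyond in the molecules; the members hold up to 10 non-hydrogen atoms.

By label, C2-C9 is the new carbon-carbon bond and C3-O7 the new carbon-oxygen bond, while C3-C2 drops to a single bond and C9-O7 drops to a single bond. Now look at what sits on these four atoms. C9 belongs to formic acid, `[O:7]=[CH:9]O`: it bears a hydrogen and a hydroxyl group, and O7 is its carbonyl oxygen. C2 and C3 belong to tetramethylethylene, `C[C:2](C)=[C:3](C)C`, and each of them bears two methyl groups. The two alkene carbons carry the same groups as drawn. Neither molecule carries a formal charge, and neither contains a ring. The product, `C[C:3]1(C)[O:7][CH:9](O)[C:2]1(C)C`, holds a new ring of four atoms, with C2, C9, O7 and C3 in turn around it. C2 and C3 each bear two methyl groups and two ring bonds, C9 bears its hydrogen, its hydroxyl group and two ring bonds, and O7 is now an ether oxygen between C9 and C3.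

Measured from the separated molecules, the two barriers share one level, B3LYP-D3(BJ)/def2-SVP, which also gave geometries and harmonic frequencies; each gas counts as ideal, 1 atm, 298.15 K; in this class two molecules meet at the saddle point. The Gibbs free energy of activation is the electronic barrier plus the changes in zero-point energy and thermal enthalpy, plus the entropy term, which is minus the temperature times the change in entropy. This step's barrier: 47.0 kcal/mol in electronic energy, 60.5 kcal/mol in free energy; the correction is +13.5 kcal/mol. Taken alone the entropy term amounts to +13.8 kcal/mol; joining two freely moving molecules into one unit at the saddle point trades translation and rotation for vibration. 181 steps counted for the class: a median correction of +13.7 kcal/mol, four in five between +12.1 kcal/mol and +15.3 kcal/mol; this step's correction lies inside that range. An estimate for a further step of the class: its electronic barrier and 13.7 kcal/mol on top, give or take 1.6 kcal/mol; at least four counted steps in five bear that out. This step's own sum, 60.7 kcal/mol, misses the computed 60.5 kcal/mol by 0.2 kcal/mol: inside the margin.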